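Which groups sit on the reacting atoms of `C[C@:3]1(C2CC2)[CH2:1][O:2][O:4][O:9]1`? C3 bears a methyl group and a cyclopropyl group, and C1 is a methylene carbon with two hydrogens. The five-membered ring runs C1, O2, O4, O9, C3 and back to C1, a chain of three oxygens closed by two carbons.

The step as drawn is `C[C@@:3]1(C2CC2)[O:9][O:4][O:2][CH2:1]1>>[O:2]=[CH2:1].C/[C:3](C1CC1)=[O+:9]\[O-:4]`.

As drawn, from left to right, this step is a cycloreversion of a primary ozonide to a carbonyl oxide and a carbonyl compound.

Which bonds break? Two: C3-C1 and O4-O2.

What does each side become? The carbonyl compound is formaldehyde, `[CH2:1]=[O:2]`, made of C1 and O2. O2-C1 rises to a double bond.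

The carbonyl oxide `C/[C:3](=[O+:9]\[O-:4])C1CC1` holds C3, O9 and O4. C3-O9 rises to a double bond. O9 bears a formal positive charge and the end atom O4 a formal negative charge.

All barriers rest on electronic energies from B3LYP-D3(BJ)/def2-SVP; the structures are the gas-phase ones throughout, and a solvent model is laid on them in single-point calculations; a barrier is counted from the reactant at its lowest located minimum.

In the gas phase this step's barrier is 15.5 kcal/mol; in a conductor-like polarizable continuum model of toluene it is 13.8 kcal/mol, and the shift is -1.7 kcal/mol.

In the class as counted, 32 steps, a median shift of -1.6 kcal/mol is found, and a span of -1.8 kcal/mol to -1.2 kcal/mol for eight of ten; this step is one of the counted; it lies within that span.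

Should a further step of the class come up, the barrier in the conductor-like model of toluene is estimated as the one in the gas phase less 1.6 kcal/mol, in most cases within 0.4 kcal/mol (so far does the span reach from its median); no error of a continuum model is in that margin, only the spread of the shift.

Taking this step as the case, 15.5 kcal/mol less 1.6 kcal/mol is 13.9 kcal/mol, and the calculation in the conductor-like model of toluene has 13.8 kcal/mol, so that 0.1 kcal/mol lies between the two, inside the margin; with nothing taken off the gap would be 1.7 kcal/mol.

How often such an estimate holds was counted on some computed cases of the class; for further cases it may hold less often.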